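Question: which bonds change in the step `c1cc(/[CH:1]=[CH:5]\[CH2:3][N:9]=[N+:6]=[N-:4])ccn1>>c1cc([C@@H:1]([N:4]=[N+:6]=[N-:9])[CH:5]=[CH2:3])ccn1`, between which labelled atoms, and what margin belongs on a further step of its class?

In the reactant, C1 carries a pyridine ring through the ring carbon opposite the ring nitrogen, and its double-bond partner C5 carries C3, a methylene carbon; the ring and C3 stand cis across C5-C1. C3 bears the azide chain, with N9 bonded to C3, N6 in the middle with a formal positive charge, and N4 at the end with a formal negative charge. As drawn, from left to right, this step is a [3,3]-sigmatropic shift of an allylic azide (Winstein rearrangement).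

On the product side the new bond N4-C1 forms and N9-C3 is lost. C5-C1 drops to a single bond, and C3-C5 rises to a double bond. In the product, C1 is a saturated carbon with four different groups, namely hydrogen, the pyridine ring, the azide chain through N4, and C5, and it is drawn as a stereocentre. C5 and C3 make up a vinyl group with C3 as its methylene end. The azide chain runs from N4 on C1 through N6, with its formal positive charge, to N9 at the end, which bears the formal negative charge.

Both levels are run on one set of geometries, from B3LYP-D3(BJ)/def2-SVP; a reaction energy is the difference between the reactant and the product, each at its lowest located minimum; electronic energies in the gas phase are used throughout. At M06-2X/def2-TZVP this step's reaction energy is 2.6 kcal/mol; at ωB97M-V/def2-TZVP it is 1.7 kcal/mol, a shift of -0.9 kcal/mol. In this class, with 108 steps counted, the median shift is -0.7 kcal/mol, with eight of ten between -1.0 kcal/mol and -0.1 kcal/mol; among those counted, this step lies inside that span. For a further step in this class, take 0.7 kcal/mol off its reaction energy at M06-2X/def2-TZVP to estimate the one at ωB97M-V/def2-TZVP; 0.6 kcal/mol is the margin (how far that span reaches from its median); the margin is on the shift between the two levels alone, not on how accurate either level is. On this step: 2.6 kcal/mol less 0.7 kcal/mol gives 1.9 kcal/mol, where ωB97M-V/def2-TZVP gives 1.7 kcal/mol, a gap of 0.2 kcal/mol, inside the margin.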